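`CC(=O)/[CH:6]=[N+:8](\C)[CH2-:5].FC(F)(F)[CH:9]=[CH2:1]`

Let me start with what must change. C6-C1 forms. C5-C9 forms. C1-C9 and C6-N8 each drop to a single bond. No bond breaks outright.

Now the partners, atom by atom. One is `CC(=O)/[CH:6]=[N+:8](\C)[CH2-:5]`. C6 carries the acetyl group and a double bond to N8. N8 carries a methyl group and the positive charge. C5 is a methylene end, bonded to N8, and it carries the negative charge. I read three atoms in a row: C6, N8, C5. The other partner is `FC(F)(F)[CH:9]=[CH2:1]`. C1 is the bare methylene end of the double bond. C9 carries the trifluoromethyl group. So C6 must reach C1, and C5 must reach C9.

I close the loop in my head: C6, N8, C5, C9, C1, back to C6. The product `CC(=O)[C@H:6]1[CH2:1][C@@H:9](C(F)(F)F)[CH2:5][N:8]1C` holds a five-membered ring with one nitrogen in it. The acetyl group stays on C6, the methyl group on N8, the trifluoromethyl group on C9.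

As drawn, from left to right, this step is a 1,3-dipolar cycloaddition of an azomethine ylide to an alkene.

The transition state on this path is endo, with the acetyl carbonyl group s-cis to the C6-N8 double bond.

Now what is open. Where on the path does the transition state lie? How high is it? Do C6-C1 and C5-C9 change together or one after the other? Does the path run straight through, or does it stop on the way?

I fix my terms next. The level is B3LYP-D3(BJ)/def2-SVP in the gas phase and the energies are given in electronic energy, unless something else is named; a barrier is counted from the complex of the two partners. By bond order is meant the Wiberg bond order in the IAO basis, by charge the IAO charge.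

I walk the path from the reactant end. My eye stays on the two gaps, between C6 and C1 and between C5 and C9. Those are the pairs of atoms that have to bond.

26% into the stretch of the path in which the bonds change, the electronic energy at B3LYP-D3(BJ)/def2-SVP in the gas phase stands at 2.7 kcal/mol above the complex of the two partners; C6-C1 is 2.52 Å long (bond order 0.18), C5-C9 is 2.54 Å long (0.17).

I move on to the top of the climb. Where does it sit? The transition state lies at 39% of the stretch of the path in which the bonds change. Judged by how far the bond changes have come, the transition state is early.

What do the two gaps look like up there?

39% into the stretch of the path in which the bonds change, the electronic energy at B3LYP-D3(BJ)/def2-SVP in the gas phase stands at 3.3 kcal/mol above the complex of the two partners; C6-C1 is 2.39 Å long (bond order 0.28), C5-C9 is 2.38 Å long (0.27).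

And how high is that top? The climb comes out as a barrier in electronic energy above the complex of the two partners at B3LYP-D3(BJ)/def2-SVP in the gas phase that comes to 3.3 kcal/mol. Beside it stands a barrier in electronic energy above the complex of the two partners at ωB97M-V/def2-TZVP//B3LYP-D3(BJ)/def2-SVP in the gas phase that comes to 5.1 kcal/mol.

I note both and return to the atoms. At the saddle point, which of the two new bonds has come further? At the transition state, C5-C9 and C6-C1 are about equally far along.

And past the saddle point, where does each bond pass its midway mark? C6-C1 is half changed at 57% of the stretch of the path in which the bonds change, and C5-C9 is half changed at 56% of that stretch.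

Does the path pause anywhere? The path runs in one stage.

I take another look at the two carbon pairs, further along the stretch.

99% into the stretch of the path in which the bonds change, the electronic energy at B3LYP-D3(BJ)/def2-SVP in the gas phase stands at 33.7 kcal/mol below the complex of the two partners; C6-C1 is 1.68 Å long (bond order 0.90), C5-C9 is 1.65 Å long (0.91). The point at 99% of that stretch is not the path's end: its energy stands 9.7 kcal/mol above the minimum at the product end of the path. The calculation gives a reaction energy of -43.4 kcal/mol in electronic energy between the minima at the two ends of the path at B3LYP-D3(BJ)/def2-SVP in the gas phase. For steps of this kind the more reliable ωB97M-V/def2-TZVP puts the reaction energy about 9 kcal/mol lower than B3LYP-D3(BJ)/def2-SVP does, which would make it about -52 kcal/mol for this step.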